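The forecaster could see the two structures and the bonds that change. It could see no number. I start where it started.

The step drawn here, read from left to right, is a [2+2] cycloaddition of two ketenes to a 4-alkylidene beta-lactone (the diketene type). Partner A is `C[C:1](C)=[C:3]=O`, which bears C1 and C3, and partner B is `[O:8]=[C:6]=CBr`, which bears C6 and O8. I read the drawings before anything else. Partner A carries two methyl groups on C1, and C3 is its central carbon. Partner B carries bromine on its terminal carbon. C6 is its central carbon, and O8 is the oxygen on C6. Two bonds form, C1-C6 and C3-O8. C1-C3 drops to a single bond. C6-O8 drops to a single bond. The drawn product has a four-membered ring.

Now the forecaster's line of thought. The forecaster reasoned that the two methyl groups would make C1 nucleophilic. It reasoned that the bromine would make C6 a better acceptor. The forecaster expected C1 to attack C6 first. It expected negative charge to gather on O8. It expected the C3-O8 closure to trail behind. The forecaster judged the pairing to be well matched. That match should keep the barrier down. It expected C1-C6 to be partly formed at the saddle point. It expected C3-O8 to be still long there. The forecaster concluded that the transition state would be early. It would look like the separated molecules more than the lactone.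

Now I turn to the calculation. I want a reference for the lengths. The new ring has a C1-C6 distance of 1.52 Å at the product end of the path and a C3-O8 distance of 1.40 Å.

Next comes the saddle point. The optimised structure has a single imaginary frequency of 257i cm-1. The path has a single stage. The saddle point has a C1-C6 distance of 1.66 Å at the transition state. The forecast of 2.10 Å for C1-C6 is 0.44 Å longer than the calculated value.

I move to the ring closure at oxygen. The same structure has a C3-O8 distance of 2.44 Å. The forecast of 2.65 Å for C3-O8 is 0.21 Å longer than the calculated value.

How high is the climb to that structure? Energies are given in electronic energy at ωB97M-V/def2-TZVP//B3LYP-D3(BJ)/def2-SVP in the gas phase, unless something else is named, and a barrier is counted from the separated molecules. Reaching that shape costs each partner energy. Partner A needs 16.5 kcal/mol of electronic energy to distort partner A into its transition-state shape at B3LYP-D3(BJ)/def2-SVP in the gas phase. Partner B needs 30.3 kcal/mol of electronic energy to distort partner B into its transition-state shape at B3LYP-D3(BJ)/def2-SVP in the gas phase. The two distorted partners then meet, with an electronic interaction energy of -36.9 kcal/mol between the two distorted partners at the transition state at B3LYP-D3(BJ)/def2-SVP in the gas phase. The 16.5 kcal/mol of electronic energy to distort partner A, the 30.3 kcal/mol of electronic energy to distort partner B and the electronic interaction energy of -36.9 kcal/mol between them add up to the barrier of 9.9 kcal/mol in electronic energy above the separated molecules at B3LYP-D3(BJ)/def2-SVP in the gas phase. The figure I carry forward is a barrier in electronic energy above the separated molecules at ωB97M-V/def2-TZVP//B3LYP-D3(BJ)/def2-SVP in the gas phase that comes to 10.2 kcal/mol. The blind forecast of 22.0 kcal/mol for the barrier in electronic energy above the separated molecules at ωB97M-V/def2-TZVP//B3LYP-D3(BJ)/def2-SVP in the gas phase lies 11.8 kcal/mol over the calculated value.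

The end of the step has a reaction energy of -37.1 kcal/mol in electronic energy between the separate, relaxed molecules of the two sides at ωB97M-V/def2-TZVP//B3LYP-D3(BJ)/def2-SVP in the gas phase.

I go back to the separate partners and their frontier orbitals. Partner A has the HOMO of partner A at -5.9 eV at B3LYP-D3(BJ)/def2-SVP and the LUMO of partner A at -0.8 eV at B3LYP-D3(BJ)/def2-SVP. Partner B has the HOMO of partner B at -6.5 eV at B3LYP-D3(BJ)/def2-SVP and the LUMO of partner B at -2.3 eV at B3LYP-D3(BJ)/def2-SVP. Those four levels pair up in two ways. The gap from the HOMO of partner B to the LUMO of partner A at B3LYP-D3(BJ)/def2-SVP, 5.7 eV, is larger than the gap from the HOMO of partner A to the LUMO of partner B at B3LYP-D3(BJ)/def2-SVP, 3.6 eV.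

Before I ask about charge and progress, I fix the terms. The charges are IAO charges and the bond orders are of Wiberg's kind, in the IAO basis, at B3LYP-D3(BJ)/def2-SVP. How much charge has moved between the partners at the saddle point? Partner A has given up 0.52 e of charge at the transition state. Partner B has taken up 0.52 e of charge at the transition state.

How far have the bonds come? The two new bonds go first. The saddle point has a C1-C6 bond order of 0.70 at the transition state and a C3-O8 bond order of 0.12. The two bonds drawn double in the reactants carry numbers as well. Here I read a C1-C3 bond order of 1.14 at the transition state and a C6-O8 bond order of 1.47.

The imaginary mode has its own say on the motion. Of the stretching of the two forming bonds in the imaginary mode, C1-C6 makes up 22%. Of the stretching of the two forming bonds in the imaginary mode, C3-O8 makes up 78%.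

Now I place the saddle point on the path. C1-C6 has covered 73% of the way to its product bond order at the transition state. C3-O8 has covered 12% of the way to its product bond order. The two forming bonds have made 42% of their change in bond order on average. The blind forecast that the transition state would be early does not hold: the saddle point is central.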